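`C[C:2](C)(/[CH:8]=[CH:3]/c1ccccn1)[O:7][C:5]#[N:9]`

Two methyl groups and the oxygen O7 sit on C2 in `C[C:2](C)(/[CH:8]=[CH:3]/c1ccccn1)[O:7][C:5]#[N:9]>>C[C:2](C)=[CH:8][C@@H:3](c1ccccn1)[N:9]=[C:5]=[O:7]`. Next to C2 stands C8, joined by a double bond to C3, and C3 carries a hydrogen and the pyridine ring. O7 carries the cyano group, in which C5 is bound to N9 by a triple bond.

Which bonds have to change on the way from left to right? N9-C3 forms and O7-C2 breaks. C5-O7 rises to a double bond, C2-C8 rises to a double bond, and C8-C3 drops to a single bond. The carbon-nitrogen triple bond of the cyano group ends as a double bond. At the transition state the reacting atoms N9, C5, O7, C2, C8 and C3 form a ring of six atoms.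

As drawn, from left to right, this step is a [3,3]-sigmatropic rearrangement of an allylic cyanate or thiocyanate to an isocyanate or isothiocyanate.

How high is the saddle point between these two structures? Here the level is ωB97M-V/def2-TZVP//B3LYP-D3(BJ)/def2-SVP in the gas phase, energies are told in electronic energy and a barrier is measured from the reactant at its lowest located minimum, save where something else is named. The climb to the saddle point comes out as a 15.7 kcal/mol barrier above the reactant at its lowest located minimum, in electronic energy at ωB97M-V/def2-TZVP//B3LYP-D3(BJ)/def2-SVP in the gas phase.

Is that the only place from which the climb can be counted? The path begins in a minimum of its own, and the count can start there. That start gives a 15.4 kcal/mol barrier above the minimum at the reactant end of the path, in electronic energy at ωB97M-V/def2-TZVP//B3LYP-D3(BJ)/def2-SVP in the gas phase.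

What does the same saddle point give at other levels, with the geometries left as they are? On the geometries optimised at B3LYP-D3(BJ)/def2-SVP, the saddle point's and those of the minima on both sides, the barrier in electronic energy above the reactant at its lowest located minimum in the gas phase comes to 9.6 kcal/mol at B3LYP-D3(BJ)/def2-SVP, 7.1 kcal/mol at B3LYP-D3(BJ)/def2-TZVP, 11.6 kcal/mol at PBE0-D3(BJ)/def2-TZVP, 14.1 kcal/mol at ωB97X-D/6-311+G(d,p) and 15.7 kcal/mol at ωB97M-V/def2-TZVP.

How does each of these stand against the level of the geometry itself? Staying with the functional of the geometry, going from B3LYP-D3(BJ)/def2-SVP to B3LYP-D3(BJ)/def2-TZVP//B3LYP-D3(BJ)/def2-SVP, in electronic energy in the gas phase, lowers the barrier, counted from the reactant at its lowest located minimum, by 2.5 kcal/mol. With another functional, going from B3LYP-D3(BJ)/def2-SVP to PBE0-D3(BJ)/def2-TZVP//B3LYP-D3(BJ)/def2-SVP, in electronic energy in the gas phase, raises the barrier, counted from the reactant at its lowest located minimum, by 2.0 kcal/mol. With another functional and another basis set again, going from B3LYP-D3(BJ)/def2-SVP to ωB97X-D/6-311+G(d,p)//B3LYP-D3(BJ)/def2-SVP, in electronic energy in the gas phase, raises the barrier, counted from the reactant at its lowest located minimum, by 4.5 kcal/mol.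

Where does the step lead, once the isocyanate group stands on C3?

The step has a -24.7 kcal/mol reaction energy between the minima at the two ends of the path, in electronic energy at B3LYP-D3(BJ)/def2-SVP in the gas phase.

The path ends with a -21.0 kcal/mol reaction energy between the minima at the two ends of the path, in electronic energy at ωB97M-V/def2-TZVP//B3LYP-D3(BJ)/def2-SVP in the gas phase.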